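The forecaster thought of the lactone bridge the moment the structures came up. We put both sides on the board: `COC(=O)[C:5]1=[CH:9][C@H:2]2[C@H](NC(C)=O)C[C@@H:1]1[O:4][C:7]2=O>>COC(=O)[C:5]1=[CH:1]C[C@@H](NC(C)=O)[CH:2]=[CH:9]1.O=[C:7]=[O:4]`. The step drawn here, read from left to right, is a retro-Diels-Alder loss of carbon dioxide from the bicyclic adduct of a 2-pyrone and an alkene.

Let us read the left side slowly. The structure is built on a six-membered carbocycle. The methyl ester stands on C5, which is doubly bonded to C9, and an acetamido group stands on the ring carbon next to C2. C1 and C2 are the bridgeheads, and O4 and C7 form the bridge between them, with a carbonyl oxygen on C7. C1 is joined to C5 and C2 is joined to C9, so both bridgeheads are allylic to that alkene. On the right side, C2-C7 and C1-O4 break, and O4 and C7 leave as carbon dioxide. C5-C1 and C2-C9 rise to double bonds, C9-C5 drops to a single bond, and O4-C7 rises to a double bond.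

From here we follow the forecaster. Both bridge bonds should weaken together, with both bridgeheads allylic to the same alkene. The forecaster reasoned that C1-O4 would be the polar bond. It mistakenly supposed that the ester on C5 should take up electron density developing at C1, but polar cleavage of that bond would leave C1 electron-poor, and a charge there cannot spread into a group on the middle carbon of the allyl unit. The lone pairs on O4 were expected to assist as well. C2-C7 was thought to be a plain carbon-carbon single bond. The forecaster inferred that it would stand at the greater absolute length at the transition state. C1-O4 was expected to be the shorter of the two.

For the height of the climb, the forecaster argued that the release of a stable small molecule should help. It reasoned that the strong lactone bonds should oppose that help, and, mistakenly, that the product would be only a skipped diene, when the drawn diene is conjugated. The forecaster assumed a gently downhill reaction, and it concluded that the transition state should lie centrally.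

Now we go to the saddle point itself. The calculation locates it with a single imaginary frequency of 494i cm-1. Of the stretching of the two breaking bonds in the imaginary mode, C2-C7 makes up 63%.

We begin with the carbon-carbon bond of the bridge. The optimised reactant has C2-C7 at 1.53 Å at the reactant end of the path, and the saddle point has C2-C7 at 1.80 Å at the transition state. The forecast of 2.30 Å for C2-C7 was 0.50 Å too long.

Next on the board is the carbon-oxygen bond of the bridge. Here the reactant has C1-O4 at 1.46 Å at the reactant end of the path, and the saddle point stands with C1-O4 at 2.18 Å at the transition state. The forecast of 2.10 Å for C1-O4 was 0.08 Å too short, which counts as a hit.

Lengths alone leave us wanting a second measure. By bond order is meant the Wiberg bond order in the IAO basis, by charge the IAO charge, at B3LYP-D3(BJ)/def2-SVP. The bond order of C2-C7 at the transition state, 0.58, is larger than that of C1-O4, 0.26. Around the ring the saddle point has a bond order of 1.29 for C2-C9 at the transition state, a bond order of 1.37 for C5-C1 and a bond order of 1.39 for C9-C5. In the departing fragment we write down a bond order of 1.54 for O4-C7.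

How far has each breaking bond come? C2-C7 stands at 38% of its change in bond order, and C1-O4 stands at 71% of its change in bond order. The forecaster expected both bonds to weaken together, but their progress is less even than that. The two breaking bonds have made 54% of their change in bond order on average. The blind forecast that the transition state would be central holds: this is a central transition state.

We turn to the sequence of events along the path. At the transition state, C1-O4 is further along than C2-C7. On the timing of the two bonds, along the path C1-O4 changes before C2-C7. The saddle point shows a synchronicity of 0.70 at the transition state. The path runs in one stage.

That leaves the energy, and we fix our terms on the board. Unless something else is named, an energy here is an electronic energy at ωB97M-V/def2-TZVP on geometries from B3LYP-D3(BJ)/def2-SVP in the gas phase, and a barrier is counted from the minimum at the reactant end of the path. Between the two ends, the calculation has a reaction energy in electronic energy between the minima at the two ends of the path at ωB97M-V/def2-TZVP//B3LYP-D3(BJ)/def2-SVP in the gas phase that comes to -5.2 kcal/mol. Does a continuum around the molecule move the climb? Going from the gas phase to the SMD (solvation model based on density) continuum model of acetonitrile at B3LYP-D3(BJ)/def2-SVP, in electronic energy, moves the barrier, counted from the reactant at its lowest located minimum, by 0.8 kcal/mol, which counts as about the same. Going from the gas phase to the SMD (solvation model based on density) continuum model of toluene at B3LYP-D3(BJ)/def2-SVP, in electronic energy, moves the barrier, counted from the reactant at its lowest located minimum, by 0.4 kcal/mol, which counts as about the same.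

Last comes the height of the barrier, level by level. On the geometries optimised at B3LYP-D3(BJ)/def2-SVP, the saddle point's and those of the minima on both sides, the barrier in electronic energy above the minimum at the reactant end of the path in the gas phase comes to 29.2 kcal/mol at B3LYP-D3(BJ)/def2-SVP, 27.1 kcal/mol at B3LYP-D3(BJ)/def2-TZVP, 37.8 kcal/mol at M06-2X/6-31G(d), 36.3 kcal/mol at M06-2X/def2-TZVP and 35.9 kcal/mol at ωB97M-V/def2-TZVP. The blind forecast of 30.0 kcal/mol for the barrier in electronic energy above the minimum at the reactant end of the path at ωB97M-V/def2-TZVP//B3LYP-D3(BJ)/def2-SVP in the gas phase was 5.9 kcal/mol too low.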